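How far does the barrier of the step `CC/[N:9]=[C:4](\C)[O:8][C:3](=O)COC(C)=O>>CC[N:9]([C:4](C)=[O:8])[C:3](=O)COC(C)=O` differ from level to level on one set of structures?

N9-C3 forms and O8-C3 breaks. C4-O8 rises to a double bond, and C4-N9 drops to a single bond. In the reactant, the carbonyl carbon C3 is bonded to O8, and O8 is bonded to C4. C4 also carries a methyl group and the double bond to N9, and N9 carries the ethyl group. In the product, N9 is bonded to both C3 and C4. The chain on C3, with its ester group, is drawn alike on both sides. As drawn, from left to right, this step is a Mumm rearrangement.

The saddle point and the minima on both sides were optimised at B3LYP-D3(BJ)/def2-SVP, and every other level is a single point on those geometries. Two questions are open. What does going to each of the four other levels do to the barrier? And what barrier stands at each level?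

Unless something else is named, an energy here is an electronic energy at B3LYP-D3(BJ)/def2-SVP in the gas phase and a barrier is counted from the reactant at its lowest located minimum. The first single point keeps the basis set of the geometry's own level: going from B3LYP-D3(BJ)/def2-SVP to B3LYP/def2-SVP//B3LYP-D3(BJ)/def2-SVP, in electronic energy in the gas phase, raises the barrier, counted from the reactant at its lowest located minimum, by 2.5 kcal/mol. A second functional then enters with that same basis set: going from B3LYP-D3(BJ)/def2-SVP to PBE0-D3(BJ)/def2-SVP//B3LYP-D3(BJ)/def2-SVP, in electronic energy in the gas phase, lowers the barrier, counted from the reactant at its lowest located minimum, by 1.4 kcal/mol. This functional next takes a second basis set: going from B3LYP-D3(BJ)/def2-SVP to PBE0-D3(BJ)/def2-TZVP//B3LYP-D3(BJ)/def2-SVP, in electronic energy in the gas phase, moves the barrier, counted from the reactant at its lowest located minimum, by 0.1 kcal/mol: the two values count as about the same. A third functional closes the series: going from B3LYP-D3(BJ)/def2-SVP to ωB97X-D/def2-SVP//B3LYP-D3(BJ)/def2-SVP, in electronic energy in the gas phase, moves the barrier, counted from the reactant at its lowest located minimum, by 0.7 kcal/mol: the two values count as about the same.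

Now the barriers themselves, in the same order of levels: one set of structures, the saddle point and the minima on both sides as optimised at B3LYP-D3(BJ)/def2-SVP, gives a barrier in electronic energy above the reactant at its lowest located minimum in the gas phase of 15.9 kcal/mol at B3LYP-D3(BJ)/def2-SVP, 18.4 kcal/mol at B3LYP/def2-SVP, 14.5 kcal/mol at PBE0-D3(BJ)/def2-SVP, 15.8 kcal/mol at PBE0-D3(BJ)/def2-TZVP and 16.6 kcal/mol at ωB97X-D/def2-SVP.

What remains is the energy of the whole step, from the reactant to the product, at the same five levels. The geometry's own level gives a -20.8 kcal/mol reaction energy in electronic energy between the reactant and the product, each at its lowest located minimum at B3LYP-D3(BJ)/def2-SVP in the gas phase. Beside it stands a -18.1 kcal/mol reaction energy in electronic energy between the reactant and the product, each at its lowest located minimum at B3LYP/def2-SVP//B3LYP-D3(BJ)/def2-SVP in the gas phase. Next comes a -21.7 kcal/mol reaction energy in electronic energy between the reactant and the product, each at its lowest located minimum at PBE0-D3(BJ)/def2-SVP//B3LYP-D3(BJ)/def2-SVP in the gas phase. The second basis set brings a -18.7 kcal/mol reaction energy in electronic energy between the reactant and the product, each at its lowest located minimum at PBE0-D3(BJ)/def2-TZVP//B3LYP-D3(BJ)/def2-SVP in the gas phase. The series ends with a -21.6 kcal/mol reaction energy in electronic energy between the reactant and the product, each at its lowest located minimum at ωB97X-D/def2-SVP//B3LYP-D3(BJ)/def2-SVP in the gas phase.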